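The forecaster could see the two drawn structures, the bonds that change, and the level and medium of the calculation; it could see no length, no bond order and no energy. The reactant is `O=C1[O:2][C@@:4]2([CH3:6])C[C@@H:5]12`, the product `O=C1[O+:2]=[C-:4]C[C@@H:5]1[CH3:6]`. As drawn, the reactant holds a four-membered lactone ring and a three-membered carbon ring, and the two rings share the bond between C4 and C5. C4 also carries the ring oxygen O2 and the methyl carbon C6. In the product a single five-membered ring remains, C6 sits on C5, and C4 has only two neighbours, O2 and a methylene carbon, with a formal negative charge on C4 and a formal positive charge on O2. Three bonds differ between the two drawings: C6-C5 forms, C6-C4 breaks, and C4-C5 breaks. The three atoms concerned make up a ring of three atoms at the transition state.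

The forecaster reasoned that the shared ring bond would be bent and weak. It expected the opening of that bond and the shift of the methyl group to belong to one step. The forecaster pictured the methyl carbon bridging its old and its new partner roughly evenly, with the new bond expected to be partly made. The forecaster thought that the shared bond would be stretched but would remain within reach of the shifting group, because the methyl carbon should need both carbons close by. On the energy, the forecaster argued that opening the fused rings should help. It reasoned that creating a two-coordinate carbon next to oxygen should be costly, and that moving a methyl group to a carbon partly bonded to its origin should add to the cost. The forecaster concluded that making and breaking would each stand near the middle of their change, and it judged that the product would lie not strongly below the reactant, so that the transition state should be central.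

The data set of Grambow, Pattanaik and Green gives the saddle point and the energies at B97-D3/def2-mSVP: electronic energies in the gas phase, each side as the set optimised it. Ours, at B3LYP-D3(BJ)/def2-SVP on the set's geometries, are the bond orders (Wiberg, IAO basis), the IAO charges and any energy named at that level. The set checked that the motion of the imaginary mode fits the bonds that change, and it reports no path followed down from the saddle point.

The geometry of the saddle point comes next, beginning with the three-atom ring. The calculation gives C6-C5 at 2.04 Å and C6-C4 at 2.05 Å and C4-C5 at 1.95 Å at the transition state. These values stand beside C6-C4 measuring 1.49 Å in the reactant and C4-C5 measuring 1.51 Å. The new bond has its reference in the other picture, where the calculation gives C6-C5 measuring 1.54 Å in the product. On the two bonds to the methyl carbon: C6-C5 at the transition state, 2.04 Å, and C6-C4, 2.05 Å, are about the same. The bond orders describe the same picture, with a bond order of 0.49 for C6-C5 at the transition state, a bond order of 0.46 for C6-C4 and a bond order of 0.39 for C4-C5. On the shares of change: on average the three forming and breaking bonds stand at 54% of their change in bond order. On the two breaking bonds: C4-C5 and C6-C4 are about equally far along at the transition state. The calculation also gives a synchronicity of 0.95 at the transition state. The bond from C4 to the ring oxygen is drawn double in the product, and the calculation gives a bond order of 1.05 for C4-O2 at the transition state. The charge on the carbon that gives up the methyl group is 0.24 e on C4 in the reactant and 0.08 e on C4 at the transition state. The motion at the saddle point has a single imaginary frequency of 619i cm-1.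

The energies are the remaining question. The calculation gives a barrier of 78.9 kcal/mol above the reactant. For the step as a whole it gives a reaction energy of 19.2 kcal/mol. For the back reaction it gives a 59.7 kcal/mol reverse barrier above the product.

The verdicts go item by item. On the new bond to the methyl carbon: the blind forecast of 2.05 Å for C6-C5 at the transition state came out 0.01 Å too long, which counts as a hit. On the bond shared by the two rings: the forecast of 2.10 Å for C4-C5 came out 0.15 Å too long, which counts as a hit. On the place of the saddle point between the two sides: the blind forecast that the transition state would be central holds: the saddle point is central. On the height of the climb: the blind forecast of 44.0 kcal/mol for the barrier came out 34.9 kcal/mol too low.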